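I start with what is drawn. The reactant is `CC(=O)C(C)(O)OO`, with labels `C[C:9](=[O:4])[C:1](C)(O)[O:6]O`. C9 is a carbonyl carbon. It carries a methyl group and the double bond to O4. Its neighbour C1 carries a methyl group, a hydroxyl group and the hydroperoxy group, attached through O6. The product is `C[C:1]1(O)[O:4][C:9]1(C)[O:6]O`. There C9, O4 and C1 make a three-membered ring, and the hydroperoxy group stands on C9.

I list the changes. C9-O6 forms. C1-O4 forms. C1-O6 breaks. C9-O4 drops to a single bond. The reacting atoms C1, O6, C9 and O4 make a ring of four atoms at the transition state.

What would one expect from the structures alone? The forecaster reasoned that a strong carbonyl double bond would be traded for single bonds in a small ring. It reasoned that O6 would have to let go of C1 while its bond to C9 was still incomplete. The forecaster judged that the methyl and hydroxyl groups could not make up for that cost. So it expected an expensive step with a transition state that would look like the ring product. On sequence, the forecaster argued that O4 could not close onto C1 until C1 had been freed. It thought also that O4 would reach for C1 only once C9 had taken up O6. The forecaster pictured a path in two stages through one transition state, with the migration expected to come first and the ring closure second.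

Now I walk the path. Two conventions are needed. On the energies, what follows is electronic energy at B3LYP-D3(BJ)/def2-SVP in the gas phase wherever nothing else is named, with each barrier counted from the minimum at the reactant end of the path. On the bonds, bond orders are Wiberg bond orders in the IAO basis.

I look at the reactant end, at where O6 stands between its two carbons. 1% into the stretch of the path in which the bonds change, the electronic energy at B3LYP-D3(BJ)/def2-SVP in the gas phase stands at 7.2 kcal/mol above the minimum at the reactant end of the path; C9-O6 is 2.20 Å long (bond order 0.08), C1-O4 is 2.37 Å long (0.06), C1-O6 is 1.49 Å long (0.83).

Which bond moves next? C1-O6 reaches half of its change at 29% of the stretch of the path in which the bonds change. Then I ask about the new bond of O6: C9-O6 reaches half of its change at 49% of that stretch. As for these two, along the path C1-O6 changes before C9-O6.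

That leaves the ring closure. C1-O4 reaches half of its change at 81% of the stretch of the path in which the bonds change. On the sequence: the blind forecast that C1-O6 would change before C1-O4 along the path holds: along the path C1-O4 lags behind C1-O6.

Where is the top? The transition state comes at 64% of the stretch of the path in which the bonds change. I check the three bonds at that place. 64% into the stretch of the path in which the bonds change, the electronic energy at B3LYP-D3(BJ)/def2-SVP in the gas phase stands at 44.3 kcal/mol above the minimum at the reactant end of the path; C9-O6 is 1.54 Å long (bond order 0.72), C1-O4 is 2.24 Å long (0.21), C1-O6 is 2.32 Å long (0.14). On its position: the blind forecast that the transition state would be late holds: judged by how far the bond changes have come, the transition state is late.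

How high is it? The calculation gives a barrier of 44.3 kcal/mol in electronic energy above the minimum at the reactant end of the path at B3LYP-D3(BJ)/def2-SVP in the gas phase. With the second functional on the same geometry the calculation gives a barrier of 46.9 kcal/mol in electronic energy above the minimum at the reactant end of the path at ωB97M-V/def2-TZVP//B3LYP-D3(BJ)/def2-SVP in the gas phase. On the height: the blind forecast of 44.0 kcal/mol for the barrier in electronic energy above the minimum at the reactant end of the path at B3LYP-D3(BJ)/def2-SVP in the gas phase came out 0.3 kcal/mol too low, which counts as a hit.

I go on to the product end and look at the three-membered ring. 99% into the stretch of the path in which the bonds change, the electronic energy at B3LYP-D3(BJ)/def2-SVP in the gas phase stands at 27.0 kcal/mol above the minimum at the reactant end of the path; C9-O6 is 1.40 Å long (bond order 0.94), C1-O4 is 1.62 Å long (0.73), C1-O6 is 2.51 Å long (0.04).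

One question remains, the shape of the path. Here the blind forecast that the path would run in two stages does not hold: the path has a single stage.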